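Let us start on the board with what the two paths share. Both set out from the same pair of molecules, `C=C[C:2](C(=O)OC)=[N+:5]=[N-:6]` and `C1[CH:1]=[CH:7]1`. On the diazo side, C2 carries the vinyl group, the ester group and the chain of N5 and N6. On the ring side, C1 and C7 are the doubly bonded carbons of a three-membered ring, closed by a methylene carbon.

Now we draw the changes, and each path is written as a single step. Two bonds form: C2-C1 and N6-C7. C2-N5 drops to a single bond, and C1-C7 drops to a single bond. A five-membered ring closes through C2, N5, N6, C7 and C1, and it stays joined to the three-membered ring along C1-C7. Every atom label carries over from one path to the other. We can read C2-C1 on either path as the same pair of atoms.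

Where, then, is the fork? Both paths share one list of bonds. The paths go by their products instead, and we write them side by side. Path 2 ends at `C=C[C@:2]1(C(=O)OC)[N:5]=[N:6][C@@H:7]2C[C@@H:1]21`, and path 1 ends at `C=C[C@:2]1(C(=O)OC)[N:5]=[N:6][C@H:7]2C[C@H:1]21`. Read the two product strings atom by atom: C7 and C1 carry the inverted configuration. The fork is a fork between two stereoisomers.

That leaves two things open. How high does each path stand above the shared start? And what sets the two transition states apart?

We follow path 2 to its saddle point. The reacting atoms form a ring of five atoms there, and the ester carbonyl group is s-trans to the reacting double bond beside it. Path 1 has the same description: a ring of five atoms, with the ester carbonyl group s-trans.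

Now for heights, and barriers are counted from the separated molecules; unless something else is named they are given in electronic energy, in the gas phase, at ωB97M-V/def2-TZVP//B3LYP-D3(BJ)/def2-SVP. In the calculation, the barrier in electronic energy above the separated molecules at ωB97M-V/def2-TZVP//B3LYP-D3(BJ)/def2-SVP in the gas phase on path 1, 12.5 kcal/mol, and that on path 2, 12.5 kcal/mol, are about the same. Written as a gap, the barrier in electronic energy above the separated molecules at ωB97M-V/def2-TZVP//B3LYP-D3(BJ)/def2-SVP in the gas phase of path 2 and that of path 1 lie 0.0 kcal/mol apart, which counts as about the same. What goes on the board as the verdict? Path 2 and path 1 lie too close to name a winner.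

We turn to the saddle points themselves, and for their bonds and charges we fix our terms: charges are IAO charges and bond orders are Wiberg bond orders in the IAO basis, at B3LYP-D3(BJ)/def2-SVP. Which of the two new bonds has come further on path 2? At the transition state of path 2, N6-C7 and C2-C1 are about equally far along. And on path 1? N6-C7 and C2-C1 are about equally far along at the transition state of path 1. Where do the two saddle points stand between the start and the products? The transition state is early in both paths. What about the lengths of the new bonds and the charges on the atoms that receive them? The two paths are about the same in the C2-C1 distance, the N6-C7 distance, the charge on C2, the charge on N6, the charge on C1 and the charge on C7, all at the transition state.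

Now the product end of each path. Path 2 has a reaction energy on path 2 of -53.9 kcal/mol in electronic energy between the separate, relaxed molecules of the two sides at ωB97M-V/def2-TZVP//B3LYP-D3(BJ)/def2-SVP in the gas phase. Path 1 has a reaction energy on path 1 of -53.2 kcal/mol in electronic energy between the separate, relaxed molecules of the two sides at ωB97M-V/def2-TZVP//B3LYP-D3(BJ)/def2-SVP in the gas phase. On the board, the reaction energy in electronic energy between the separate, relaxed molecules of the two sides at ωB97M-V/def2-TZVP//B3LYP-D3(BJ)/def2-SVP in the gas phase on path 1, -53.2 kcal/mol, and that on path 2, -53.9 kcal/mol, are about the same.

One more pair of barriers goes up. Path 2 has an 8.2 kcal/mol barrier in electronic energy above the separated molecules at B3LYP-D3(BJ)/def2-SVP in the gas phase on path 2. Path 1 has an 8.1 kcal/mol barrier in electronic energy above the separated molecules at B3LYP-D3(BJ)/def2-SVP in the gas phase on path 1. On the board, the barrier in electronic energy above the separated molecules at B3LYP-D3(BJ)/def2-SVP in the gas phase on path 1, 8.1 kcal/mol, and that on path 2, 8.2 kcal/mol, are about the same.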